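`C[C:2](O)=[C:8](C)C.N[CH:9]=[O:1]`

Which bonds change when this enol meets formamide, and what barrier does the step have?

C8-C9, C2-O1, C2-C8 and C9-O1 are the four bonds to watch in `C[C:2](O)=[C:8](C)C.N[CH:9]=[O:1]>>C[C:2]1(O)[O:1][CH:9](N)[C:8]1(C)C`. The bonds that change in this step: a carbon-carbon bond forms, a carbon-oxygen bond forms, a carbon-carbon double bond becomes a single bond and a carbon-oxygen double bond becomes a single bond; the members of its class, steps that start from two molecules, drawn from a public data set and recomputed here, share this pattern. Membership goes by the changing bonds and by which of them share an atom, not by what else the molecules bear; the largest member has 10 non-hydrogen atoms.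

Take the enol. Its carbon-carbon double bond joins C2 and C8. C2 carries a hydroxyl group and a methyl group, and C8 carries two methyl groups. In formamide, C9 carries an amino group and one hydrogen, and it is joined to O1 by a double bond. Now the changes. C8-C9 forms, joining a carbon of the enol to the carbonyl carbon of formamide. C2-O1 forms, joining the hydroxyl-bearing carbon of the enol to the carbonyl oxygen. C2-C8 drops to a single bond, and C9-O1 drops to a single bond. The product is an oxetane, a ring of four atoms in which O1 sits between C2 and C9, and C8 joins C2 to C9 on the other side. C2 now bears the hydroxyl group and the ring oxygen on one carbon, C9 bears the amino group and the ring oxygen on one carbon, and C8 is a ring carbon with two methyl groups.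

Counted from the separated molecules: electronic energies, gas phase, geometries from B3LYP-D3(BJ)/def2-SVP throughout. Between B3LYP/def2-SVP and B3LYP-D3(BJ)/def2-SVP this step's barrier moves by -6.9 kcal/mol: from 49.7 kcal/mol to 42.8 kcal/mol. Eight of ten of the 193 steps of its class computed alike show a move between -7.1 kcal/mol and -4.8 kcal/mol, with a median of -5.7 kcal/mol: this step lies inside that span. Take the barrier at B3LYP/def2-SVP of a next step computed alike and add the median of its class; the barrier at B3LYP-D3(BJ)/def2-SVP should lie within 1.4 kcal/mol of that: eight of ten or more of the counted steps lay inside. With nothing added this step's barriers at B3LYP/def2-SVP and at B3LYP-D3(BJ)/def2-SVP lie 6.9 kcal/mol apart; once the median is added the distance is 1.2 kcal/mol (the sum: 44.0 kcal/mol): within the allowance. This step is itself among the 193 steps counted.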